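Put yourself where the forecaster stood. It could see the structures, the bonds that change and the question asked, and it could see no number from any calculation. The reaction as drawn is `CC(C)/[CH:2]=[S+:8]/[O-:4].C[C:3](c1ccoc1)=[CH2:5]>>CC(C)[C@@H:2]1[S:8][O:4][CH2:5][C@@:3]1(C)c1ccoc1`. As drawn, from left to right, this step is a 1,3-dipolar cycloaddition of a sulfine (a thiocarbonyl oxide) to an alkene. Partner A is `CC(C)/[CH:2]=[S+:8]/[O-:4]`, which bears C2, O4 and S8, and partner B is `[CH2:5]=[C:3](C)c1ccoc1`, which bears C3 and C5.

Read the left side with me. C2 carries the isopropyl group and a hydrogen and is doubly bonded to S8, and S8 carries O4. In the alkene, C3 carries a methyl group and a furyl ring and is doubly bonded to the methylene carbon C5. On the right, C2-C3 forms, O4-C5 forms, and a ring of five atoms closes through C2, S8, O4, C5 and C3.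

What would you reason from this alone? The forecaster judged the methylene carbon to be the nucleophilic end of the alkene and C2 the electrophilic end of the sulfine. The forecaster reasoned that the more natural polar attack would join C5 to C2, which would make the drawn pairing somewhat mismatched. The forecaster concluded that no single frontier interaction could carry the transition state, and that it should be comparatively synchronous with both bonds partly made. And the two bonds? The forecaster reasoned that C2-C3 should be the longer of the two, since it would join the isopropyl-bearing carbon to a carbon becoming quaternary. The forecaster thought that O4-C5 would be further along between its small, accessible ends. How high a barrier? The forecaster argued that the new quaternary centre, the lost conjugation between the furyl ring and the alkene and the mismatch would all push it up. The forecaster concluded with a value for the barrier, a length for each forming bond and a transition state of central character.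

Now to the calculation. What does the path look like? The path runs in one stage, and the saddle point on it has a single imaginary frequency of 451i cm-1.

Take the carbon-carbon contact there: the optimised structure has C2-C3 at 2.33 Å at the transition state. The forecast of 2.35 Å for C2-C3 was 0.02 Å too long, which counts as a hit. At the oxygen you find O4-C5 at 1.99 Å. The forecast of 2.05 Å for O4-C5 was 0.06 Å too long, which counts as a hit. Where do these two bonds finish? The calculation has C2-C3 at 1.57 Å at the product end of the path and O4-C5 at 1.42 Å.

Now a second measure: bond orders are Wiberg bond orders in the IAO basis and charges are IAO charges, at B3LYP-D3(BJ)/def2-SVP. The forming bonds have a bond order of 0.33 for C2-C3 at the transition state and a bond order of 0.43 for O4-C5. Inside the partners you meet a bond order of 1.32 for C2-S8, a bond order of 1.41 for C3-C5 and a bond order of 1.09 for S8-O4. And the look of the transition state as a whole? On average the two forming bonds stand at 39% of their change in bond order. The blind forecast that the transition state would be central does not hold: the saddle point is early.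

Which pairing of orbitals has the narrower gap? The gap from the HOMO of partner B to the LUMO of partner A at B3LYP-D3(BJ)/def2-SVP, 4.2 eV, is smaller than the gap from the HOMO of partner A to the LUMO of partner B at B3LYP-D3(BJ)/def2-SVP, 6.1 eV.

Energy is the next question. What follows is free energy (low modes after Grimme, 1 M) at ωB97M-V/def2-TZVP on geometries from B3LYP-D3(BJ)/def2-SVP in the gas phase wherever nothing else is named, with each barrier counted from the complex of the two partners. What does it cost to bring each partner into its saddle-point geometry? The electronic distortion energy of partner A at B3LYP-D3(BJ)/def2-SVP in the gas phase, 14.5 kcal/mol, is larger than that of partner B, 10.7 kcal/mol. The two partners then meet with an electronic interaction energy of -15.3 kcal/mol between the two distorted partners at the transition state at B3LYP-D3(BJ)/def2-SVP in the gas phase. Over the whole step the calculation has a reaction energy of -15.8 kcal/mol in free energy (low modes after Grimme, 1 M) between the minima at the two ends of the path at ωB97M-V/def2-TZVP//B3LYP-D3(BJ)/def2-SVP in the gas phase.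

And the height of the climb? The calculation arrives at a barrier of 29.9 kcal/mol in free energy (low modes after Grimme, 1 M) above the complex of the two partners at ωB97M-V/def2-TZVP//B3LYP-D3(BJ)/def2-SVP in the gas phase. The blind forecast of 27.0 kcal/mol for the barrier in free energy (low modes after Grimme, 1 M) above the complex of the two partners at ωB97M-V/def2-TZVP//B3LYP-D3(BJ)/def2-SVP in the gas phase was 2.9 kcal/mol too low. The path computed for this step runs through the endo saddle point. Endo and exo go by the alkene's methyl group here, and not by its aryl group.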